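`C[C:5]#[N+:8][N-:6]/[C:4](C)=[N:9]/c1cccc(F)c1`

A methyl group on C5, another methyl group on C4 and a fluorophenyl ring on N9 are the substituents at the reacting atoms in `C[C:5]#[N+:8][N-:6]/[C:4](C)=[N:9]/c1cccc(F)c1>>C[c:5]1[n:8][n:6][c:4](C)[n:9]1-c1cccc(F)c1`. The step drawn here, read from left to right, is a ring closure of an N-imidoyl nitrile imine to a 4H-1,2,4-triazole. The reactant is an open chain running C5, N8, N6, C4, N9. C5 is triple-bonded to N8, which bears the formal positive charge. N6 bears the formal negative charge and has single bonds to N8 and C4. C4 is double-bonded to N9, and the fluorine of the aryl ring stands meta to the ring carbon attached to N9. The two ends of the chain are the atoms that react: C5-N9 forms and closes a five-membered ring. The triple bond C5-N8 becomes a double bond, N6-C4 rises to a double bond, and C4-N9 drops to a single bond. The product carries no formal charges, and N9 now bears C5, C4 and the aryl ring. One level throughout, B3LYP-D3(BJ)/def2-SVP, gas phase, geometries and harmonic frequencies included; in this class one molecule passes through the saddle point; each barrier is taken from the reactant at its lowest located minimum. Vibrations keep half a quantum each even at absolute zero: the zero-point energy; its change on the way to the saddle point goes into the barrier. With zero-point energy the barrier of this step reads 4.8 kcal/mol, in electronic energy 5.2 kcal/mol: they differ by the correction, -0.4 kcal/mol. 33 steps counted for the class: a median correction of -0.5 kcal/mol, four in five between -0.7 kcal/mol and -0.4 kcal/mol; this step's correction lies at the upper end of that range. The rule to carry over: electronic barrier less 0.5 kcal/mol gives the barrier with zero-point energy, within 0.2 kcal/mol for at least four in five counted steps. Here: 5.2 kcal/mol less 0.5 kcal/mol leaves 4.7 kcal/mol, against 4.8 kcal/mol computed: 0.1 kcal/mol apart, inside the margin.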